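At the reactant end of the path stand two partners, each with its bonds as drawn. The step, with its labels, is `[CH2:8]=[N+:9]=[N-:4].C[Si](C)(C)[C:7]#[CH:5]>>C[Si](C)(C)[C:7]1=[CH:5][N:4]=[N:9][CH2:8]1`. As drawn, from left to right, this step is a 1,3-dipolar cycloaddition of a diazo compound to an alkyne.

Trust the labels and little else. Start with the diazo compound, `[CH2:8]=[N+:9]=[N-:4]`: C8 is a methylene end, doubly bonded to N9, and N9 is doubly bonded to N4. N9 carries the formal positive charge and N4 the formal negative one. The alkyne, `C[Si](C)(C)[C:7]#[CH:5]`, has a triple bond between C7 and C5; C7 carries the trimethylsilyl group and C5 carries a hydrogen.

Now read the other side of the arrow, `C[Si](C)(C)[C:7]1=[CH:5][N:4]=[N:9][CH2:8]1`. C8 is bonded to C7 there, and N4 to C5, so a ring closes; counted atom by atom, it holds C7, C5, N4, N9 and C8, five in all. Two bonds form: C8-C7 and N4-C5. C8-N9 drops to a single bond. C7-C5 is drawn as a double bond in the ring, and the silyl group stands on C7. N4 and N9 are joined by a double bond on both sides of the drawing, and both formal charges are gone from the ring.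

Everything past the drawing has to come from the calculation. For what comes, energies are given in electronic energy at B3LYP-D3(BJ)/def2-SVP in the gas phase and a barrier is counted from the complex of the two partners, unless something else is named. As to the bonds, bond orders are Wiberg bond orders in the IAO basis.

How far apart are C8 and C7 at the first point worth checking, and N4 and C5? At 1% of the stretch of the path in which the bonds change, the electronic energy at B3LYP-D3(BJ)/def2-SVP in the gas phase is 8.2 kcal/mol above the complex of the two partners, with C8-C7 at 2.68 Å (bond order 0.06), N4-C5 at 2.58 Å (0.06).

Where does the transition state lie? The transition state is reached at 34% of the stretch of the path in which the bonds change.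

How high is it? The calculation finds a 16.6 kcal/mol barrier above the complex of the two partners, in electronic energy at B3LYP-D3(BJ)/def2-SVP in the gas phase. A sceptic asks for a second level, which gives a 19.0 kcal/mol barrier above the complex of the two partners, in electronic energy at ωB97M-V/def2-TZVP//B3LYP-D3(BJ)/def2-SVP in the gas phase.

How far have the two forming bonds come at that saddle point? The two forming bonds have made 28% of their change in bond order at the transition state, on average: by that measure (under 40% early, over 60% late) it is early; where it lies on the way, in per cent of the stretch, is another measure. Along the path the bonds change in one stage.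

What do C8-C7 and N4-C5 look like at the transition state itself? At 34% of the stretch of the path in which the bonds change, the electronic energy at B3LYP-D3(BJ)/def2-SVP in the gas phase is 16.6 kcal/mol above the complex of the two partners, with C8-C7 at 2.27 Å (bond order 0.31), N4-C5 at 2.26 Å (0.29). The path goes on beyond the point at 34% of that stretch: the energy there is still 62.5 kcal/mol above the minimum at the product end of the path. For the step as a whole, the calculation gives a reaction energy of -45.9 kcal/mol between the minima at the two ends of the path, in electronic energy at B3LYP-D3(BJ)/def2-SVP in the gas phase.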